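Which bonds change in the step `C[C:7](=[O:1])[N-:4][N+:8]#[C:9]c1cc(F)cc(F)c1>>C[c:7]1[o:1][c:9](-c2cc(F)cc(F)c2)[n:8][n:4]1`, and what barrier does the calculation give for it?

A methyl group and the carbonyl oxygen O1 sit on C7, which is also bonded to N4, and a phenyl ring with two fluorine atoms, each meta to the ring carbon bonded to C9, sits on C9. As drawn, from left to right, this step is a ring closure of an N-acyl nitrile imine to a 1,3,4-oxadiazole.

The reactant is an open chain of five reacting atoms, O1, C7, N4, N8 and C9, with the methyl group and the aryl ring as its two branches. N4 bears the formal negative charge and carries no hydrogen. N8 bears the formal positive charge and is drawn with a triple bond to C9. C9 has two neighbours, N8 and the aryl ring. O1 is a terminal atom, doubly bonded to C7. O1 and C9 are the two ends of the chain, so joining them closes a ring.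

C9-O1 forms, and this is the one new bond between atoms that were unconnected in the reactant. C7-O1 drops to a single bond, N4-C7 rises to a double bond, and C9-N8 drops to a double bond. No bond breaks, and the nitrogen-nitrogen bond is drawn single on both sides. The bonds to the methyl group and to the aryl ring stay as they are drawn.

The product is a neutral five-membered ring of O1, C7, N4, N8 and C9, in which O1 now bears both C7 and C9, C9 has three neighbours, and neither nitrogen carries a formal charge.

Geometries from B3LYP-D3(BJ)/def2-SVP; on them electronic energies in the gas phase, barriers from the reactant at its lowest located minimum. The barrier of this step: 7.5 kcal/mol at M06-2X/def2-TZVP; 4.3 kcal/mol at ωB97M-V/def2-TZVP; the move, -3.2 kcal/mol. Among the 97 steps of its class computed alike the median move is -3.2 kcal/mol; between -3.4 kcal/mol and -3.1 kcal/mol lie eight of ten: this step lies inside that span. The barrier at M06-2X/def2-TZVP with the class's median added came within 0.2 kcal/mol of the barrier at ωB97M-V/def2-TZVP in eight of ten or more of these steps: allow for as much on a next step of the class. For this step the sum is 4.3 kcal/mol and the barrier at ωB97M-V/def2-TZVP 4.3 kcal/mol: 0.0 kcal/mol apart, within the allowance; taken as it is, the barrier at M06-2X/def2-TZVP misses that at ωB97M-V/def2-TZVP by 3.2 kcal/mol; this step is one of the 97 steps counted.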